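`OC[c:11]1[n:10][n:2][cH:3][n:5][n:4]1.C1CC1[CH:9]=[CH2:1]`

You need two new bonds, C11-C1 and C3-C9, and no bond has to be broken outright, as the reaction shows: `OC[c:11]1[n:10][n:2][cH:3][n:5][n:4]1.C1CC1[CH:9]=[CH2:1]>>OC[C@@:11]12[N:10]=[N:2][C@@H:3]([N:5]=[N:4]1)[C@H:9](C1CC1)[CH2:1]2`. Look at the ring on the left. It has six atoms, four of them nitrogen, and C11 and C3 are opposite each other, joined through N10 and N2 on one side and through N4 and N5 on the other. C11 carries the hydroxymethyl group and C3 carries a hydrogen. In the alkene, C9 bears the cyclopropyl ring and C1 is a methylene end. What else changes as drawn? C1-C9 drops to a single bond. N4-N5 rises to a double bond, and N10-N2 rises to a double bond. C11-N4, C11-N10, N2-C3 and N5-C3 each drop to a single bond. In the product, C11 and C3 are linked by three two-atom bridges: N10 and N2, N4 and N5, C1 and C9.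

As drawn, from left to right, this step is a Diels-Alder reaction of an azine with an alkene or allene.

What does it cost to reach the saddle point, and how far does that number differ from one level to another? The saddle point and the minima on both sides were optimised at B3LYP-D3(BJ)/def2-SVP, and every other level you meet in this case is a single point on those geometries. The level is B3LYP-D3(BJ)/def2-SVP in the gas phase, the energies are given in electronic energy and a barrier is counted from the separated molecules, unless something else is named.

What does the dispersion term do at this saddle point? At B3LYP-D3(BJ)/def2-SVP, in electronic energy, the D3(BJ) dispersion term lowers the barrier, counted from the separated molecules, by 10.1 kcal/mol.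

Now keep the geometries and change the level. Take one functional with its two basis sets in turn. From B3LYP-D3(BJ)/def2-SVP to M06-2X/6-311+G(d,p)//B3LYP-D3(BJ)/def2-SVP the barrier, counted from the separated molecules, rises by 1.3 kcal/mol; both barriers are in electronic energy in the gas phase. From B3LYP-D3(BJ)/def2-SVP to M06-2X/def2-TZVP//B3LYP-D3(BJ)/def2-SVP the barrier, counted from the separated molecules, rises by 4.2 kcal/mol; both barriers are in electronic energy in the gas phase. Now take the other functional, with the same two basis sets. From B3LYP-D3(BJ)/def2-SVP to ωB97X-D/6-311+G(d,p)//B3LYP-D3(BJ)/def2-SVP the barrier, counted from the separated molecules, rises by 4.2 kcal/mol; both barriers are in electronic energy in the gas phase. From B3LYP-D3(BJ)/def2-SVP to ωB97X-D/def2-TZVP//B3LYP-D3(BJ)/def2-SVP the barrier, counted from the separated molecules, rises by 7.0 kcal/mol; both barriers are in electronic energy in the gas phase.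

How high is the barrier itself at each of these levels? With the saddle point and the minima on both sides kept as optimised at B3LYP-D3(BJ)/def2-SVP, the barrier in electronic energy above the separated molecules in the gas phase comes to 5.5 kcal/mol at B3LYP-D3(BJ)/def2-SVP, 15.6 kcal/mol at B3LYP/def2-SVP, 6.8 kcal/mol at M06-2X/6-311+G(d,p), 9.7 kcal/mol at M06-2X/def2-TZVP, 9.7 kcal/mol at ωB97X-D/6-311+G(d,p) and 12.5 kcal/mol at ωB97X-D/def2-TZVP.

Now the reaction energies, for the same step and in the same order of levels. Start from the level of the geometries, which gives a reaction energy of -25.3 kcal/mol in electronic energy between the separate, relaxed molecules of the two sides at B3LYP-D3(BJ)/def2-SVP in the gas phase. Next comes a reaction energy of -16.1 kcal/mol in electronic energy between the separate, relaxed molecules of the two sides at B3LYP/def2-SVP//B3LYP-D3(BJ)/def2-SVP in the gas phase. The following two levels give a reaction energy of -29.5 kcal/mol in electronic energy between the separate, relaxed molecules of the two sides at M06-2X/6-311+G(d,p)//B3LYP-D3(BJ)/def2-SVP in the gas phase and a reaction energy of -25.9 kcal/mol in electronic energy between the separate, relaxed molecules of the two sides at M06-2X/def2-TZVP//B3LYP-D3(BJ)/def2-SVP in the gas phase. The remaining two levels give a reaction energy of -29.0 kcal/mol in electronic energy between the separate, relaxed molecules of the two sides at ωB97X-D/6-311+G(d,p)//B3LYP-D3(BJ)/def2-SVP in the gas phase and a reaction energy of -25.8 kcal/mol in electronic energy between the separate, relaxed molecules of the two sides at ωB97X-D/def2-TZVP//B3LYP-D3(BJ)/def2-SVP in the gas phase.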